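Question: what happens, bond by bond, when the azine `[cH:7]1[cH:2][n:1][n:10][cH:5][n:8]1` meets the alkene `[CH2:11]=[C:6](OC(C)=O)C(=O)OC`, and how high is the barrier on the way?

In the ring, C5 stands between N8 and N10, and C2 stands between N1 and C7. On the alkene, C6 carries an ester group and an acetoxy group, and C11 is a bare methylene end. The reaction as drawn is `[cH:7]1[cH:2][n:1][n:10][cH:5][n:8]1.COC(=O)[C:6](OC(C)=O)=[CH2:11]>>COC(=O)[C@:6]1(OC(C)=O)[C@@H:2]2[CH:7]=[N:8][C@@H:5]([N:10]=[N:1]2)[CH2:11]1`. Two bonds form, C2-C6 and C5-C11. N1-N10 rises to a double bond, C7-N8 rises to a double bond, and C6-C11 drops to a single bond. In the drawn product `COC(=O)[C@@:6]1(OC(C)=O)[CH2:11][C@H:5]2[N:8]=[CH:7][C@@H:2]1[N:1]=[N:10]2`, C6 and C11 form a bridge between C2 and C5, N1 and N10 form a second, and C7 and N8 a third. The step drawn here, read from left to right, is a Diels-Alder reaction of an azine with an alkene.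

The forecaster reasoned that the three ring nitrogens would make the ring electron-poor and that the alkene should serve as the nucleophile. It reasoned that the acetoxy oxygen would put the nucleophilic character on C11. The forecaster judged C5 the best acceptor on account of its two nitrogen neighbours. It expected C5-C11 to change before C2-C6. It also expected one continuous descent with no true intermediate. The acetoxy oxygen should bring the barrier below that of a simple alkene, and the stability of the ring should hold it up. The transition state should be central.

Now the path. The bond orders are of Wiberg's kind, in the IAO basis. Unless something else is named, an energy here is an electronic energy at B3LYP-D3(BJ)/def2-SVP in the gas phase, and a barrier is counted from the complex of the two partners. For the atoms C2, C6, C5 and C11, at 25% of the stretch of the path in which the bonds change the electronic energy at B3LYP-D3(BJ)/def2-SVP in the gas phase is 18.8 kcal/mol above the complex of the two partners, with C2-C6 at 2.50 Å (bond order 0.10), C5-C11 at 2.35 Å (0.14).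

Where does the transition state lie? The transition state comes at 53% of the stretch of the path in which the bonds change. The blind forecast that the transition state would be central holds: judged by how far the bond changes have come at the transition state, 42% on average (under 40% early, over 60% late), the transition state is central; the per cent of the stretch says where it lies on the way, which is another measure.

How high is the barrier? The calculation gives a barrier of 27.0 kcal/mol in electronic energy above the complex of the two partners at ωB97M-V/def2-TZVP//B3LYP-D3(BJ)/def2-SVP in the gas phase. The path's own figure is a barrier of 25.8 kcal/mol in electronic energy above the complex of the two partners at B3LYP-D3(BJ)/def2-SVP in the gas phase. The blind forecast of 20.0 kcal/mol for the barrier in electronic energy above the complex of the two partners at B3LYP-D3(BJ)/def2-SVP in the gas phase came out 5.8 kcal/mol too low.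

On the sequence: the blind forecast that C5-C11 would change before C2-C6 along the path has the numbers leaning its way: they put C5-C11 ahead, though not by enough on every measure for a firm call. As for the shape of the path, the forecast that the path would run in one stage holds: the path runs in one stage.

Turning to C5 and C11 and to C2 and C6 again, at 98% of the stretch of the path in which the bonds change the electronic energy at B3LYP-D3(BJ)/def2-SVP in the gas phase is 2.4 kcal/mol above the complex of the two partners, with C2-C6 at 1.74 Å (bond order 0.83), C5-C11 at 1.59 Å (0.92). At 98% of that stretch the path is not yet at its end: the energy there lies 7.7 kcal/mol above the minimum at the product end of the path. The whole step has a -5.3 kcal/mol reaction energy in electronic energy between the minima at the two ends of the path at B3LYP-D3(BJ)/def2-SVP in the gas phase. For steps of this kind the more reliable ωB97M-V/def2-TZVP puts the reaction energy about 6 kcal/mol lower than B3LYP-D3(BJ)/def2-SVP does, which would make it about -11 kcal/mol for this step.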